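On the left of `COC(=O)[N-:7]/[N+:2](C)=[N:4]/C.c1cc([C:9]#[CH:8])co1>>COC(=O)[N:7]1[N:2](C)[N:4](C)[CH:8]=[C:9]1c1ccoc1`, N7 bears the ester group and the formal negative charge, N2 bears a methyl group and the formal positive charge, and N4 bears a methyl group and a double bond to N2. Across the triple bond, C8 carries a hydrogen and C9 carries the furan ring. As drawn, from left to right, this step is a 1,3-dipolar cycloaddition of an azimine to an alkyne. Partner A is `C/[N:4]=[N+:2](\C)[N-:7]C(=O)OC`, which bears N2, N4 and N7, and partner B is `[CH:8]#[C:9]c1ccoc1`, which bears C8 and C9. Two bonds form, N4-C8 and N7-C9. The triple bond C8-C9 drops to a double bond, and N4-N2 drops to a single bond. In the product, N7, N2, N4, C8 and C9 make up a five-membered ring.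

The forecaster reasoned that the ester group would drain negative charge from N7 and slow its attack. It reasoned that the furan on C9 would polarise the triple bond and leave C8 as the more exposed and more electron-rich carbon. The forecaster concluded that N4-C8 should be shorter and further along than N7-C9 at the transition state. The forecaster thought the azimine a high-lying dipole with a small frontier orbital gap toward the alkyne. It expected the lost conjugation between furan and alkyne to add to the barrier.

The optimised saddle point, with a single imaginary frequency of 367i cm-1, has N4-C8 at 2.04 Å and N7-C9 at 2.31 Å at the transition state. On the distance to C8, the forecast of 2.15 Å for N4-C8 was 0.11 Å too long, which counts as a hit. The forecast of 2.35 Å for N7-C9 was 0.04 Å too long, which counts as a hit. The ring of the product then has an N4-C8 distance of 1.39 Å at the product end of the path and an N7-C9 distance of 1.45 Å.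

The bond orders are of Wiberg's kind, in the IAO basis and the charges are IAO charges, at B3LYP-D3(BJ)/def2-SVP. The saddle point carries an N4-C8 bond order of 0.38 at the transition state and an N7-C9 bond order of 0.25. The bonds already present in the two partners stand at an N4-N2 bond order of 1.34, a C8-C9 bond order of 2.41 and an N2-N7 bond order of 1.25. N4-C8 has covered 33% of the way to its product bond order, and N7-C9 has covered 25% of the way to its product bond order. The blind forecast that N4-C8 would be further along than N7-C9 at the transition state has the numbers leaning in its favour: they put N4-C8 ahead, though not by enough on every measure for a firm call. On average the two forming bonds stand at 29% of their change in bond order at the transition state, and the transition state is early. The structure also has a synchronicity of 0.87 at the transition state, and the path runs in one stage. Does charge pass between the partners on the way there? The saddle point shows a net charge of 0.02 e on partner A at the transition state and a net charge of -0.02 e on partner B at the transition state.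

How high is the climb to this structure? Barriers are counted from the separated molecules; unless something else is named they are given in electronic energy, in the gas phase, at ωB97M-V/def2-TZVP//B3LYP-D3(BJ)/def2-SVP. The calculation arrives at a barrier in electronic energy above the separated molecules at ωB97M-V/def2-TZVP//B3LYP-D3(BJ)/def2-SVP in the gas phase that comes to 11.1 kcal/mol. The blind forecast of 17.0 kcal/mol for the barrier in electronic energy above the separated molecules at ωB97M-V/def2-TZVP//B3LYP-D3(BJ)/def2-SVP in the gas phase was 5.9 kcal/mol too high.

What does it cost to bend each partner into shape? In the computed breakdown, the electronic distortion energy of partner A at B3LYP-D3(BJ)/def2-SVP in the gas phase, 9.7 kcal/mol, is smaller than that of partner B, 11.2 kcal/mol. The 9.7 kcal/mol of electronic energy to distort partner A, the 11.2 kcal/mol of electronic energy to distort partner B and the electronic interaction energy of -15.6 kcal/mol between them add up to the barrier of 5.3 kcal/mol in electronic energy above the separated molecules at B3LYP-D3(BJ)/def2-SVP in the gas phase.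

Where does the step end? The path closes with a reaction energy of -61.6 kcal/mol in electronic energy between the separate, relaxed molecules of the two sides at ωB97M-V/def2-TZVP//B3LYP-D3(BJ)/def2-SVP in the gas phase.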